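`C1CCC(/[CH:2]=[CH:3]/[CH2:5][SiH3:7])C1`

The reactant carries a cyclopentyl group on C2, one end of a double bond between C2 and C3. The other end, C3, is bonded to the methylene carbon C5, and C5 bears the silyl group through Si7. The step is drawn as `C1CCC(/[CH:2]=[CH:3]/[CH2:5][SiH3:7])C1>>C1CCC([C@@H:2]([SiH3:7])[CH:3]=[CH2:5])C1`. In the product, Si7 is bonded to C2, which keeps the cyclopentyl group, and C3 and C5 make up a terminal vinyl group. The Si7-C2 bond forms and the Si7-C5 bond breaks. C5-C3 rises to a double bond, and C3-C2 drops to a single bond. The double bond of the reactant is drawn trans, and C2 of the product is drawn as a stereocentre with one configuration.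

The step drawn here, read from left to right, is a 1,3-silyl shift of an allylsilane.

How high does the saddle point between these two structures lie? From which starting point is that height counted? How far does the number move when the geometries stay fixed and the level of theory changes? And where, in energy, does the step end?

Barriers are counted from the reactant at its lowest located minimum; unless something else is named they are given in electronic energy, in the gas phase, at ωB97M-V/def2-TZVP//B3LYP-D3(BJ)/def2-SVP. The calculation places the saddle point at a barrier of 48.8 kcal/mol in electronic energy above the reactant at its lowest located minimum at ωB97M-V/def2-TZVP//B3LYP-D3(BJ)/def2-SVP in the gas phase.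

The path itself starts from a minimum at its reactant end, which is a starting point of its own. Counted from there, the step has a barrier of 48.8 kcal/mol in electronic energy above the minimum at the reactant end of the path at ωB97M-V/def2-TZVP//B3LYP-D3(BJ)/def2-SVP in the gas phase.

Next comes the level of theory, with the energy recomputed on unchanged structures. Keeping the structures of the saddle point and of the minima on both sides as B3LYP-D3(BJ)/def2-SVP gave them, the barrier in electronic energy above the reactant at its lowest located minimum in the gas phase is 51.0 kcal/mol at B3LYP-D3(BJ)/def2-SVP, 47.5 kcal/mol at M06-2X/def2-TZVP, 51.3 kcal/mol at ωB97X-D/6-311+G(d,p), 49.5 kcal/mol at ωB97X-D/def2-TZVP and 48.8 kcal/mol at ωB97M-V/def2-TZVP.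

Three of these levels can also be set directly beside the level that supplied the geometries. Set against B3LYP-D3(BJ)/def2-SVP, M06-2X/def2-TZVP//B3LYP-D3(BJ)/def2-SVP lowers the barrier, counted from the reactant at its lowest located minimum, by 3.5 kcal/mol, both in electronic energy in the gas phase. In the same comparison, set against B3LYP-D3(BJ)/def2-SVP, ωB97X-D/def2-TZVP//B3LYP-D3(BJ)/def2-SVP lowers the barrier, counted from the reactant at its lowest located minimum, by 1.5 kcal/mol, both in electronic energy in the gas phase. Finally, set against B3LYP-D3(BJ)/def2-SVP, ωB97X-D/6-311+G(d,p)//B3LYP-D3(BJ)/def2-SVP moves the barrier, counted from the reactant at its lowest located minimum, by 0.3 kcal/mol, which counts as about the same, both in electronic energy in the gas phase.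

That leaves the far side of the saddle point, where the vinyl group and the new stereocentre are in place. The step ends with a reaction energy of 3.1 kcal/mol in electronic energy between the minima at the two ends of the path at ωB97M-V/def2-TZVP//B3LYP-D3(BJ)/def2-SVP in the gas phase. The path closes with a reaction energy of 3.5 kcal/mol in electronic energy between the minima at the two ends of the path at B3LYP-D3(BJ)/def2-SVP in the gas phase.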